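`CC[S@:4](=O)[O:2][CH2:7][C:1]#[C:5]c1ccc(OC)cc1`

Trace the step below along its path, and say where its transition state lies and in what order its bonds change.

The step has to make one bond and break another. C5-S4 forms. C7-O2 breaks. The reaction as drawn is `CC[S@:4](=O)[O:2][CH2:7][C:1]#[C:5]c1ccc(OC)cc1>>CC[S@:4](=O)(=[O:2])[C:5](c1ccc(OC)cc1)=[C:1]=[CH2:7]`. As drawn, from left to right, this step is a [2,3] rearrangement of a propargyl sulfinate to an allenyl sulfone.

On the left, S4 carries the ethyl group, a doubly bonded oxygen and O2. O2 is joined to the methylene carbon C7, C7 to C1, and C1 by a triple bond to C5, which bears the methoxyphenyl ring. On the right, S4 carries the ethyl group, two doubly bonded oxygens, one of them O2, and C5. C5, C1 and C7 make up a chain of two double bonds, with C7 as a methylene end. The ethyl group stays on S4 and the methoxyphenyl ring stays on C5. S4 is the atom arriving at C5, and O2 is the atom leaving C7. As drawn, O2-S4 rises to a double bond, C1-C7 rises to a double bond, and C5-C1 drops from a triple to a double bond. At the transition state the reacting atoms S4, O2, C7, C1 and C5 form a ring of five atoms.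

For the path, what follows is electronic energy at B3LYP-D3(BJ)/def2-SVP in the gas phase wherever nothing else is named, with each barrier counted from the minimum at the reactant end of the path. Further, by bond order is meant the Wiberg bond order in the IAO basis, by charge the IAO charge.

The pair to watch on the climb is C5-S4 and C7-O2. 25% into the stretch of the path in which the bonds change, the electronic energy at B3LYP-D3(BJ)/def2-SVP in the gas phase stands at 31.6 kcal/mol above the minimum at the reactant end of the path; C5-S4 is 2.44 Å long (bond order 0.19), C7-O2 is 1.84 Å long (0.57).

Where does the transition state lie? The transition state lies at 33% of the stretch of the path in which the bonds change. How high is that saddle point? The calculation gives a barrier of 32.8 kcal/mol in electronic energy above the minimum at the reactant end of the path at B3LYP-D3(BJ)/def2-SVP in the gas phase, and beside it stands a barrier of 32.6 kcal/mol in electronic energy above the minimum at the reactant end of the path at ωB97M-V/def2-TZVP//B3LYP-D3(BJ)/def2-SVP in the gas phase.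

Do the two bonds change together or one after the other? Along the path C7-O2 changes before C5-S4. The path runs in one stage. Which of the two has come further at the transition state? At the transition state, C7-O2 is further along than C5-S4. How far have the bond changes come there? Judged by how far the bond changes have come at the transition state, 46% on average (under 40% early, over 60% late), the transition state is central; the per cent of the stretch says where it lies on the way, which is another measure.

On the far side of the saddle point, the atoms to look at are again C5, S4, C7 and O2. 77% into the stretch of the path in which the bonds change, the electronic energy at B3LYP-D3(BJ)/def2-SVP in the gas phase stands at 18.8 kcal/mol above the minimum at the reactant end of the path; C5-S4 is 2.04 Å long (bond order 0.57), C7-O2 is 2.53 Å long (0.05). The point at 77% of that stretch is not the path's end: its energy stands 17.9 kcal/mol above the minimum at the product end of the path. The step comes with a 0.9 kcal/mol reaction energy in electronic energy between the minima at the two ends of the path at B3LYP-D3(BJ)/def2-SVP in the gas phase. A basis as small as def2-SVP describes oxidised sulfur poorly. B3LYP-D3(BJ)/def2-SVP puts this step's reaction energy too high: on the same geometries ωB97M-V/def2-TZVP gives -12.2 kcal/mol. In electronic energy the step is therefore downhill, not uphill.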